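Notes to self on the step `[O:8]=[CH:4][O:9][CH2:2][C:7]#[CH:5]>>[O:8]([C:7]1=[CH:5][CH2:2]1)[CH:4]=[O:9]`. Reading the drawn reactant `[CH:5]#[C:7][CH2:2][O:9][CH:4]=[O:8]`: a formate ester group hangs on a methylene carbon, C2, through the ester oxygen O9. C2 is also bonded to C7, the inner carbon of a terminal alkyne, and C5 is the outer alkyne carbon with its hydrogen. The carbonyl oxygen O8 sits on C4, the formyl carbon, which also bears O9. In the product `[O:9]=[CH:4][O:8][C:7]1=[CH:5][CH2:2]1` the formate hangs on C7 through O8, and C2, C5 and C7 make a three-membered ring with a double bond.

Bookkeeping from the drawings. C2-C5 forms. O8-C7 forms. O9-C2 breaks. Inside the formate the two oxygens swap roles: C4-O9 rises to a double bond, and O8-C4 drops to a single bond. The alkyne bond C7-C5 drops to a double bond. The reacting atoms form a ring of six atoms at the transition state.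

What would one guess from the structures alone? The forecaster reasoned that the alkyne has nothing to activate it, so the oxygen shift should be very costly. It expected the small unsaturated ring to make the product much worse in energy than the reactant, and it expected this to add to the intrinsic cost of the reorganisation. The forecaster argued that pulling C2 off O9 as charged fragments should be unfavourable in a neutral molecule, so the leaving carbon would need support from new bonding. It therefore expected O8-C7 to be largely made at the saddle point, with O9-C2 strongly stretched. The forecaster thought the two bonds could be close in their degree of change. It concluded that O8-C7 would be the further along of the two.

The energies at ωB97X-D3/def2-TZVP are electronic energies in the gas phase, each side as the set optimised it: the energies and the saddle point come from the data set of Grambow, Pattanaik and Green, which checked that the motion of the imaginary mode fits the bonds that change and reports no path followed down from the saddle point. Ours, at B3LYP-D3(BJ)/def2-SVP on the set's geometries, are the bond orders (Wiberg, IAO basis), the IAO charges and any energy named at that level.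

How does the geometry at the saddle point look? The optimised structure has 2.22 Å for C2-C5 and 1.54 Å for O8-C7 and 1.95 Å for O9-C2 at the transition state. On the new carbon-oxygen contact: the forecast of 1.50 Å for O8-C7 is 0.04 Å shorter than the calculated value and counts as a hit. The forecast of 2.00 Å for O9-C2 is 0.05 Å longer than the calculated value and counts as a hit.

How far has each bond come? In shares of bond order, O8-C7 has made 66% of its change in bond order, and O9-C2 has made 62% of its change in bond order. The ring-closing bond is next: C2-C5 has made 41% of its change in bond order. Comparing the two oxygen bonds, the blind forecast that O8-C7 would be further along than O9-C2 at the transition state does not hold: at the transition state, O8-C7 and O9-C2 are about equally far along. At the transition state, O9-C2 is further along than C2-C5. For the overall position, the three forming and breaking bonds have made 56% of their change in bond order on average at the transition state, and this is a central transition state.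

Which atoms change in charge? The swap of oxygens appears as -0.43 e on O8 in the reactant against -0.31 e on O8 at the transition state. For the terminal carbon I note -0.20 e on C5 in the reactant and -0.35 e on C5 at the transition state.

How high is it? The calculation finds a barrier above the reactant that comes to 72.4 kcal/mol. For the height, the blind forecast of 76.0 kcal/mol for the barrier lies 3.6 kcal/mol over the calculated value. The two sides are set apart by a reaction energy that comes to 18.1 kcal/mol. The way back has a 54.3 kcal/mol reverse barrier above the product.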